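Notes to self on the methoxy and nitrogen swap in `CNNC(C)(O)OC`. The forecaster thought at once of a double migration around a ring of four reacting atoms. The labelled reaction is `C[O:9][C:4](C)(O)[NH:2][NH:3]C>>C[O:9][NH:2][C:4](C)(O)[NH:3]C`. Read off the drawing: C4 carries a methyl group, a hydroxyl group, the methoxy oxygen O9 and the nitrogen N2, and N2 is bonded to N3, which carries a methyl group. In the product `C[NH:3][C:4](C)(O)[NH:2][O:9]C` the methoxy group sits on N2 and N3 sits on C4. The bonds C4-O9 and N2-N3 break, and the bonds C4-N3 and N2-O9 form.

Now the forecast, in short. The forecaster reasoned that two sigma bonds breaking and two forming in one event would be orbitally unfavourable in a ring of this size. It reasoned that the barrier should therefore lie above that of an ordinary polar shift of one group. The forecaster argued that the hydroxyl lone pair on C4 would ease the departure of O9, and it thought that the nitrogen lone pairs could help the new bond to oxygen. That help was expected to count for little against the cost of the ring. The forecaster judged that the exchange of bonds would give no real payoff in energy, so the step should be close to thermoneutral. From that balance it inferred that the transition state should sit midway along the change. The forecaster pictured both the forming bond from carbon to nitrogen and the breaking bond between the nitrogens as stretched at that point, and it guessed their two lengths and the barrier on these lines.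

On to the computed geometry. The reactant minimum has N2-N3 measuring 1.41 Å at the reactant end of the path and C4-O9 measuring 1.41 Å. At the saddle point the optimised structure has C4-N3 measuring 1.67 Å at the transition state. On this contact, the forecast of 2.05 Å for C4-N3 came out 0.38 Å too long. For reference, the finished bond is C4-N3 measuring 1.45 Å at the product end of the path. The bond between the nitrogens comes next, with N2-N3 measuring 1.61 Å at the transition state. The forecast of 1.95 Å for N2-N3 came out 0.34 Å too long. The two bonds to the methoxy oxygen complete the ring: C4-O9 measuring 2.37 Å and N2-O9 measuring 2.24 Å.

How far has each bond come? A convention before that: bond orders are Wiberg bond orders in the IAO basis and charges are IAO charges, at B3LYP-D3(BJ)/def2-SVP. In the calculation C4-O9 has covered 94% of the way to its product bond order at the transition state, and C4-N3 has covered 60% of the way to its product bond order. For the remaining pair, N2-N3 has covered 27% of the way to its product bond order, and N2-O9 has covered 12% of the way to its product bond order. For the four bonds as a set the analysis has a synchronicity of 0.60 at the transition state. Where does the methoxy oxygen stand in charge? It carries -0.41 e on O9 at the reactant end of the path and then -0.73 e on O9 at the transition state. Its former partner has 0.50 e on C4 at the reactant end of the path and 0.49 e on C4 at the transition state. As for the sequence, along the path C4-N3 lags behind C4-O9, and along the path C4-N3 changes before N2-O9. The path runs in one stage. Averaging over the ring, on average the four forming and breaking bonds stand at 48% of their change in bond order at the transition state. Regarding the position of the saddle point, the blind forecast that the transition state would be central holds: the transition state is central.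

Last come the energies. Convention for these notes: what follows is electronic energy at ωB97M-V/def2-TZVP on geometries from B3LYP-D3(BJ)/def2-SVP in the gas phase wherever nothing else is named, with each barrier counted from the minimum at the reactant end of the path. The two minima are separated by a reaction energy of 16.5 kcal/mol in electronic energy between the minima at the two ends of the path at ωB97M-V/def2-TZVP//B3LYP-D3(BJ)/def2-SVP in the gas phase. At this level the step is further uphill than the forecaster's guess of close to thermoneutral. The climb to the saddle point comes out as a barrier of 85.2 kcal/mol in electronic energy above the minimum at the reactant end of the path at ωB97M-V/def2-TZVP//B3LYP-D3(BJ)/def2-SVP in the gas phase. Set against that number, the blind forecast of 52.0 kcal/mol for the barrier in electronic energy above the minimum at the reactant end of the path at ωB97M-V/def2-TZVP//B3LYP-D3(BJ)/def2-SVP in the gas phase came out 33.2 kcal/mol too low.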